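`C[C:5](=O)[O:2]/[CH:3]=[CH:6]\[CH:7]=[N:8]\c1cccc(Cl)c1>>C[C:5](=O)[N:8](c1cccc(Cl)c1)/[CH:7]=[CH:6]\[CH:3]=[O:2]`

`C[Si](C)(C)C/[N:8]=[CH:7]/[CH:6]=[CH:3]\[O:2][C:5](C)=O>>C[Si](C)(C)C[N:8]([C:5](C)=O)/[CH:7]=[CH:6]\[CH:3]=[O:2]`

Each of the two reactions drawn here, read from left to right, is a 1,5-shift of an acyl group from oxygen to nitrogen.

What stays the same in both reactions is the five-atom chain O2, C3, C6, C7, N8 and the acetyl group on its oxygen end. Each molecule is an enol acetate at one end and an imine at the other: O2 carries the acetyl group through its carbon C5, C3 is double-bonded to C6, C6 is joined to C7, and C7 is double-bonded to N8. In both the 3-chlorophenyl member and the (trimethylsilyl)methyl member, the new bond N8-C5 forms and O2-C5 breaks. Along the chain the drawing changes as well: C3-O2 rises to a double bond, C6-C3 drops to a single bond, C7-C6 rises to a double bond and N8-C7 drops to a single bond. The one group that differs is the substituent on N8, itself an atom that gains a bond. In the 3-chlorophenyl member, N8 is bonded directly to a carbon of a benzene ring, and the chlorine stands meta to that carbon. In the (trimethylsilyl)methyl member, N8 is bonded to a methylene carbon, and that carbon carries a silicon atom with three methyl groups. The products are amides: N8 holds the acetyl carbon C5, its own substituent and C7. C7 is double-bonded to C6, and the chain ends at C3 as an aldehyde, with O2 as its carbonyl oxygen.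

A barrier means, for both members, the height above the reactant at its lowest located minimum; which barrier is the lower is said only for gaps over 1.0 kcal/mol; the barriers are given at B3LYP-D3(BJ)/def2-SVP, in the gas phase, all of them; both kinds of energy are computed on one set of geometries, optimised at B3LYP-D3(BJ)/def2-SVP, with the harmonic frequencies from there; to get the zero-point-corrected energy, the harmonic vibrations' zero-point energy is added to the electronic energy.

The 3-chlorophenyl member's barrier stands at 13.4 kcal/mol and the (trimethylsilyl)methyl member's at 7.9 kcal/mol in electronic energy; the (trimethylsilyl)methyl member's is the lower by 5.5 kcal/mol.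

The 3-chlorophenyl member comes to a barrier of 13.2 kcal/mol in the zero-point-corrected energy, the (trimethylsilyl)methyl member to one of 8.1 kcal/mol: the (trimethylsilyl)methyl member has the lower barrier, by 5.1 kcal/mol.

Going from electronic energy to the zero-point-corrected energy, the barrier of the 3-chlorophenyl member moves by -0.2 kcal/mol, that of the (trimethylsilyl)methyl member by +0.2 kcal/mol; the gap between the two, counted as the (trimethylsilyl)methyl member's barrier less the 3-chlorophenyl member's, changes from -5.5 kcal/mol to -5.1 kcal/mol, by 0.4 kcal/mol.

Taking the counted pairs of the class together, 171 pairs of 150 reactions, a single barrier moves by a median of 0.2 kcal/mol, the gap of a pair by a median of 0.1 kcal/mol, signs left aside; eight of ten gaps stay within 0.3 kcal/mol; 104 of the pairs have a gap that is called in electronic energy: in the zero-point-corrected energy the order is kept in 100 of these, turned round in none and too close to call in 4; the count takes in this pair too.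

When a further pair of the class is taken up, what the gap is in electronic energy serves as the estimate in the zero-point-corrected energy, and eight of ten stay within 0.3 kcal/mol of that; a barrier by itself moves by 0.2 kcal/mol in the median, at least twice as far as a gap (0.1 kcal/mol); the 0.3 kcal/mol comes from the spread of the gaps' moves and says nothing of the error of the harmonic treatment.

This pair's gap moves by 0.4 kcal/mol, beyond the allowance of 0.3 kcal/mol; and the order stands: the lower barrier is the (trimethylsilyl)methyl member's in electronic energy and in the zero-point-corrected energy.

How often such an estimate holds was counted on some computed cases of the class; for further cases it may hold less often.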